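`O=[S:1]1(=O)[CH2:5][CH:4]=[C:8](c2ccccn2)[CH2:7]1`

You want the bonds to be made and broken, from S1 out to C5 and C7 and along C4 and C8, and you read them off `O=[S:1]1(=O)[CH2:5][CH:4]=[C:8](c2ccccn2)[CH2:7]1>>O=[S:1]=O.c1ccc([C:8]([CH:4]=[CH2:5])=[CH2:7])nc1`. The step drawn here, read from left to right, is a cheletropic loss of sulfur dioxide from a 3-sulfolene to a diene.

What is the starting molecule? It is `O=[S:1]1(=O)[CH2:5][CH:4]=[C:8](c2ccccn2)[CH2:7]1`, a five-membered ring of one sulfur and four carbons, running S1, C5, C4, C8, C7 and back to S1. S1 carries two oxygens, each drawn with a double bond, and it is tied into the ring by two single bonds, one to C5 and one to C7. C5 and C7 are methylene carbons with two hydrogens apiece. C4 has one hydrogen, and C4-C8 is the double bond of the ring. What sits on C8? A pyridine ring, joined through the carbon next to its nitrogen, and C8 bears no hydrogen. So the two sides of the ring differ as drawn: C5 neighbours C4, which bears a hydrogen, and C7 neighbours C8, which bears the pyridine ring.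

Which bonds change? C5-S1 breaks and C7-S1 breaks. No bond forms between atoms that were apart: every other change lies in the order of a bond already there. C4-C8 drops to a single bond. C5-C4 rises to a double bond. C8-C7 rises to a double bond.

And the products? They are two molecules, `O=[S:1]=O` and `[CH2:5]=[CH:4][C:8](=[CH2:7])c1ccccn1`. S1 now bears its two oxygens and no carbon, and the new open chain has a double bond at each end, with the pyridine ring on C8, one of its two inner carbons.

B3LYP-D3(BJ)/def2-SVP, gas phase, for energies, geometries and harmonic frequencies alike; in this class one molecule passes through the saddle point, and both barriers count from the reactant at its lowest located minimum. Added here is the change in zero-point energy, the energy that a molecule's vibrations keep even at absolute zero. In electronic energy 20.4 kcal/mol, with zero-point energy 18.5 kcal/mol: this reaction's correction comes to -1.9 kcal/mol. 488 reactions of the class are counted: their median correction is -2.0 kcal/mol, and four of five run from -2.2 kcal/mol to -1.7 kcal/mol. Among these reactions a correction of -2.0 kcal/mol brought the electronic barrier to the one with zero-point energy, within a margin of 0.3 kcal/mol, in at least four cases in five. Here: 18.4 kcal/mol with the median correction, 18.5 kcal/mol by the calculation: 0.1 kcal/mol apart, inside the margin. With the geometries unchanged, a better level, ωB97M-V/def2-TZVP, gives this step an electronic barrier of 34.8 kcal/mol.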